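`C[Si](C)(C)C(=C\F)/[CH:7]=[CH:8]\[CH:6]=[CH:5]/[CH3:4]`

Note to self: pin down what I mean by "the barrier" of this step. Start with the drawing. C7 carries one hydrogen and a carbon that bears a trimethylsilyl group and a double bond out to a carbon with one fluorine on it. The chain runs C4, C5, C6, C8, C7. C4, at the far end from the silicon-bearing carbon, is a methyl carbon, and H4 is one of its three hydrogens. C5, C6 and C8 each carry one hydrogen and no other group.

The reaction as drawn is `C[Si](C)(C)C(=C\F)/[CH:7]=[CH:8]\[CH:6]=[CH:5]/[CH3:4]>>C[Si](C)(C)/C(=C\F)[CH2:7]/[CH:8]=[CH:6]\[CH:5]=[CH2:4]`.

H4-C4 breaks and H4-C7 forms in the same step, so H4 travels from one end of the chain to the other. C5-C6 drops to a single bond, C8-C7 drops to a single bond, C4-C5 rises to a double bond, and C6-C8 rises to a double bond. C4 ends up as a methylene end, and C7 ends up as a methylene group attached to the silicon-bearing carbon. The step drawn here, read from left to right, is a [1,5]-sigmatropic hydrogen shift.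

That leaves the open questions. How high is the saddle point? From which minimum of the reactant does the count start? How far does the figure move when the geometries stay and the energy method changes? How far does it move with a solvent continuum? And where does the step end?

Barriers are counted from the reactant at its lowest located minimum; unless something else is named they are given in electronic energy, in the gas phase, at ωB97M-V/def2-TZVP//B3LYP-D3(BJ)/def2-SVP. For this saddle point the calculation has a barrier in electronic energy above the reactant at its lowest located minimum at ωB97M-V/def2-TZVP//B3LYP-D3(BJ)/def2-SVP in the gas phase that comes to 41.3 kcal/mol.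

The minimum at the reactant end of the path is a starting point of its own. That zero comes with a barrier in electronic energy above the minimum at the reactant end of the path at ωB97M-V/def2-TZVP//B3LYP-D3(BJ)/def2-SVP in the gas phase that comes to 39.3 kcal/mol.

Now the geometries stay put and only the energy method changes. Keeping the structures of the saddle point and of the minima on both sides as B3LYP-D3(BJ)/def2-SVP gave them, the barrier in electronic energy above the reactant at its lowest located minimum in the gas phase is 38.5 kcal/mol at B3LYP-D3(BJ)/def2-SVP, 40.8 kcal/mol at M06-2X/6-311+G(d,p), 41.2 kcal/mol at M06-2X/6-31G(d), 40.0 kcal/mol at ωB97X-D/def2-SVP and 41.3 kcal/mol at ωB97M-V/def2-TZVP.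

Each of these can also be written as a shift against the method that produced the geometries. Taking them one at a time, in electronic energy in the gas phase, the change from B3LYP-D3(BJ)/def2-SVP to ωB97X-D/def2-SVP//B3LYP-D3(BJ)/def2-SVP raises the barrier, counted from the reactant at its lowest located minimum, by 1.5 kcal/mol. Next, in electronic energy in the gas phase, the change from B3LYP-D3(BJ)/def2-SVP to M06-2X/6-311+G(d,p)//B3LYP-D3(BJ)/def2-SVP raises the barrier, counted from the reactant at its lowest located minimum, by 2.3 kcal/mol. Then, in electronic energy in the gas phase, the change from B3LYP-D3(BJ)/def2-SVP to M06-2X/6-31G(d)//B3LYP-D3(BJ)/def2-SVP raises the barrier, counted from the reactant at its lowest located minimum, by 2.7 kcal/mol.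

Solvent comes last, with the same saddle point still in question. For the polar medium, going from the gas phase to a conductor-like polarizable continuum model of acetonitrile at B3LYP-D3(BJ)/def2-SVP, in electronic energy, moves the barrier, counted from the reactant at its lowest located minimum, by 0.4 kcal/mol, which counts as about the same. Beside it, going from the gas phase to the SMD (solvation model based on density) continuum model of acetonitrile at B3LYP-D3(BJ)/def2-SVP, in electronic energy, moves the barrier, counted from the reactant at its lowest located minimum, by 0.6 kcal/mol, which counts as about the same. Turning to the other medium, going from the gas phase to a conductor-like polarizable continuum model of toluene at B3LYP-D3(BJ)/def2-SVP, in electronic energy, moves the barrier, counted from the reactant at its lowest located minimum, by 0.2 kcal/mol, which counts as about the same. Its partner entry is this: going from the gas phase to the SMD (solvation model based on density) continuum model of toluene at B3LYP-D3(BJ)/def2-SVP, in electronic energy, moves the barrier, counted from the reactant at its lowest located minimum, by 0.5 kcal/mol, which counts as about the same.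

Past the saddle point lies the product, `C=C/C=C\C/C(=C/F)[Si](C)(C)C`. The step shows a reaction energy of 4.8 kcal/mol in electronic energy between the minima at the two ends of the path at B3LYP-D3(BJ)/def2-SVP in the gas phase. It also shows a reaction energy of 3.3 kcal/mol in electronic energy between the minima at the two ends of the path at ωB97M-V/def2-TZVP//B3LYP-D3(BJ)/def2-SVP in the gas phase.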